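Question: in the step `FC(F)(F)[C:6]#[N+:9][S-:1].CO[C@@H](C)[CH:7]=[O:8]>>CO[C@@H](C)[C@@H:7]1[S:1][N:9]=[C:6](C(F)(F)F)[O:8]1`, which bonds are new on the product side, which are gone, and what sits at the reacting atoms?

On the left, the trifluoromethyl group sits on C6 of the nitrile sulfide, and the aldehyde carbon C7 carries one hydrogen and a neighbouring stereocentre that bears a methoxy group, a methyl group and a hydrogen. The step drawn here, read from left to right, is a 1,3-dipolar cycloaddition of a nitrile sulfide to a carbonyl group.

The reacting unit of the nitrile sulfide is the chain of C6, N9 and S1, with a triple bond C6-N9, a formal positive charge on N9 and a formal negative charge on S1. The aldehyde brings the double bond between C7 and O8. On the right stands one neutral molecule, built on a five-membered ring of O8, C6, N9, S1 and C7. Two bonds are new: C6-O8 joins the nitrile carbon to the carbonyl oxygen, and S1-C7 joins the sulfur to the carbonyl carbon. No drawn bond is gone outright: C6-N9 is a double bond in the product, and O8-C7 drops to a single bond. The two formal charges are gone. C7 now carries S1, O8, a hydrogen and the side chain, and is a second stereocentre as drawn.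

The geometries come from B3LYP-D3(BJ)/def2-SVP and stay the same at both levels; all energies are electronic energies in the gas phase; each reaction energy is taken between the separate, relaxed molecules of the two sides. This step's reaction energy is -41.7 kcal/mol at B3LYP-D3(BJ)/def2-SVP and -38.6 kcal/mol at B3LYP-D3(BJ)/def2-TZVP: a shift of +3.1 kcal/mol. For this class (63 counted steps), the shift has a median of +2.9 kcal/mol, eight of ten from +2.2 kcal/mol to +3.5 kcal/mol; this step, one of those counted, lies inside that span. For a further step of this class, add 2.9 kcal/mol to the value at B3LYP-D3(BJ)/def2-SVP, and the result estimates that step's reaction energy at B3LYP-D3(BJ)/def2-TZVP, usually to within 0.7 kcal/mol (how far that span reaches from its median); the margin tells how well the one level can stand in for the other in this class, not how accurate either is. Applied to this step, the rule turns -41.7 kcal/mol into -38.8 kcal/mol (plus 2.9 kcal/mol); the calculation at B3LYP-D3(BJ)/def2-TZVP has -38.6 kcal/mol; the two values lie 0.2 kcal/mol apart, inside the margin.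

How often such an estimate holds was counted on some computed cases of the class; for further cases it may hold less often.

On the same geometries the more reliable ωB97M-V/def2-TZVP gives this step a reaction energy of -50.4 kcal/mol.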